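On seeing `C[CH:9]1C[C:5]1(O)N[N:1]=[CH2:8]>>C[C@H:9]1C[C-:5](O)[NH+]=[N:1][CH2:8]1`, the forecaster thought of a ring expansion. What do the drawn structures fix before anything is estimated? In the reactant a three-membered ring holds C5, C9 and a methylene carbon. C5 carries the hydroxyl group and the nitrogen chain that ends in the methylene carbon C8, and C9 carries the methyl group. In the product a six-membered ring holds C9, that same ring methylene, C5, both nitrogens and C8, with a formal negative charge on C5 and a formal positive charge on the nitrogen bonded to it. C5-C9 breaks, C9-C8 forms, C8-N1 drops to a single bond, and the bond between the nitrogens rises to a double bond.

Three things have to be known: how hard this shift is, how long the two bonds are at the saddle point, and where on the path that saddle point lies. The forecaster reasoned that opening the three-membered ring would push the step forward, but it reasoned that C9 would have a long way to travel. Overlap between C9 and C8 should be poor at the start. Charge separation should develop along the way. The forecaster thought that the electron pair on C5 should sit badly beside a hydroxyl group and a protonated nitrogen, so the product side would be high in energy, but it was mistaken about that nitrogen, which in fact stabilises the pair. The forecaster expected a high barrier from all this. It expected a late transition state resembling the charge-separated product, with the old bond C5-C9 largely broken and the new bond C9-C8 still quite long.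

What, then, does the climb cost? Barriers are counted from the minimum at the reactant end of the path; unless something else is named they are given in electronic energy, in the gas phase, at ωB97M-V/def2-TZVP//B3LYP-D3(BJ)/def2-SVP. The calculation gives a 63.3 kcal/mol barrier in electronic energy above the minimum at the reactant end of the path at ωB97M-V/def2-TZVP//B3LYP-D3(BJ)/def2-SVP in the gas phase. The blind forecast of 46.0 kcal/mol for the barrier in electronic energy above the minimum at the reactant end of the path at ωB97M-V/def2-TZVP//B3LYP-D3(BJ)/def2-SVP in the gas phase came out 17.3 kcal/mol too low. The step as a whole comes to a reaction energy of 42.5 kcal/mol in electronic energy between the minima at the two ends of the path at ωB97M-V/def2-TZVP//B3LYP-D3(BJ)/def2-SVP in the gas phase. Between the two ends, the path has a single stage.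

Next come the distances, and the bond that forms is the one to ask about now. The optimised structure has C9-C8 at 2.18 Å at the transition state, and beside it stands C9-C8 at 1.57 Å at the product end of the path. The blind forecast of 2.25 Å for C9-C8 at the transition state came out 0.07 Å too long, which counts as a hit.

And the ring bond that breaks? It begins as C5-C9 at 1.51 Å at the reactant end of the path and stands at C5-C9 at 2.21 Å at the transition state. The forecast of 2.15 Å for C5-C9 came out 0.06 Å too short, which counts as a hit.

Distances alone do not place a saddle point on the path, so the last question needs a second measure. Charges are IAO charges and bond orders are Wiberg bond orders in the IAO basis, at B3LYP-D3(BJ)/def2-SVP. What do three of the changing bonds carry at the top of the climb? The computed structure holds a C9-C8 bond order of 0.47 at the transition state, a C5-C9 bond order of 0.30 and a C8-N1 bond order of 1.50. C9-C8 has covered 48% of the way to its product bond order, while C5-C9 has covered 69% of the way to its product bond order. C5-C9 is further along than C9-C8 at the transition state. The two forming and breaking bonds have made 59% of their change in bond order on average at the transition state. On where the saddle point lies, the blind forecast that the transition state would be late does not hold: the saddle point is central.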